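`C[C:2](C)=[N+:8]=[N-:3].C/[CH:4]=[CH:7]/C=O`

The ring of reacting atoms at the saddle point has five members, C2, N8, N3, C7 and C4, read from the reaction as drawn: `C[C:2](C)=[N+:8]=[N-:3].C/[CH:4]=[CH:7]/C=O>>C[C:2]1(C)[N:8]=[N:3][C@H:7](C=O)[C@H:4]1C`.

As drawn, from left to right, this step is a 1,3-dipolar cycloaddition of a diazo compound to an alkene.

One partner is the diazo compound `C[C:2](C)=[N+:8]=[N-:3]`. Its chain of three atoms runs C2, N8, N3. C2 is the carbon end, and it carries two methyl groups and no hydrogen. N8 is the central nitrogen, drawn with a formal positive charge, and N3 is the terminal nitrogen, drawn with a formal negative charge. The other partner is the alkene `C/[CH:4]=[CH:7]/C=O`, drawn with its double bond trans. That double bond joins C4 and C7. C4 carries a methyl group and one hydrogen. C7 carries one hydrogen and a formyl group, whose carbonyl is joined to the alkene through a single bond. The formyl group and the methyl groups stand outside the ring of reacting atoms.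

Two new bonds link the partners. C2-C4 forms between the carbon end of the diazo compound and the alkene carbon bearing the methyl group. N3-C7 forms between the terminal nitrogen and the alkene carbon bearing the formyl group. C2-N8 drops to a single bond, and C4-C7 drops to a single bond. N8-N3 is drawn as a double bond on both sides of the arrow, and the formal charges drawn on N8 and N3 are gone in the product `C[C@@H:4]1[C@@H:7](C=O)[N:3]=[N:8][C:2]1(C)C`. In that structure C2 is bonded to its two methyl groups, to N8 and to C4. C4 is bonded to C2, C7, its methyl group and a hydrogen, and C7 to N3, C4, the formyl group and a hydrogen. Both C4 and C7 are drawn as stereocentres. At the saddle point, the carbonyl of the formyl group is s-cis to the reacting C4-C7 double bond.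

At B3LYP-D3(BJ)/def2-SVP in the gas phase: electronic energies, counted from the complex of the two partners; a bond's progress is the share made of its change in Wiberg bond order between the path's two ends. This step's barrier is 10.2 kcal/mol and its reaction energy -22.2 kcal/mol. The saddle point in numbers: C2-C4 2.17 Å (bond order 0.40) and N3-C7 2.44 Å (bond order 0.21). There the two forming bonds have come 30% of their way on the mean; in its class, 657 steps computed alike, the median is 34% and eight of ten lie between 27% and 39%: this step lies inside that span. Halved at the median of their reaction energies, -23.3 kcal/mol, these steps show a median of 32% at the saddle points of the more downhill half and of 37% in the other half: in this class the bonds have come less far at the saddle points of the more downhill steps; this step is of the less downhill half. Its class beside two others computed alike, in the order of their median reaction energies; each gives that median and the median of how far the bonds have come at the saddle points: a 1,3-dipolar cycloaddition of an azomethine imine to an alkene, 120 steps: -37.5 kcal/mol, 31%; this step's class, 657 steps: -23.3 kcal/mol, 34%; a loss of carbon monoxide from a furan-2,3-dione to an alpha-oxoketene, 158 steps: +18.8 kcal/mol, 69%. Eight of ten or more of the steps of this step's class keep within 7 points of its median; allow for as much on a next step of the class; less far the more downhill that next step is. For steps of this kind the more reliable ωB97M-V/def2-TZVP puts the reaction energy about 8 kcal/mol lower than B3LYP-D3(BJ)/def2-SVP does, which would make it about -30 kcal/mol for this step. At ωB97M-V/def2-TZVP the median reaction energy for this step's class would be about -31 kcal/mol in place of -23.3 kcal/mol.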